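`CC(=O)[C:1]#[N+:5][N-:8]C.COB(OC)[C:4]#[CH:6]`

The ring to watch has five atoms, C1, N5, N8, C6 and C4, and they come from two separate molecules: `CC(=O)[C:1]#[N+:5][N-:8]C.COB(OC)[C:4]#[CH:6]>>COB(OC)[c:4]1[c:1](C(C)=O)[n:5][n:8](C)[cH:6]1`. The step drawn here, read from left to right, is a 1,3-dipolar cycloaddition of a nitrile imine to an alkyne. The first molecule, `C[N-:8][N+:5]#[C:1]C(C)=O`, is an open chain of three reacting atoms, C1, N5 and N8, with a triple bond between C1 and N5. As drawn, N5 carries the formal plus charge and N8 the formal minus charge. An acetyl group sits on C1 and a methyl group on N8. The second molecule, `[CH:6]#[C:4]B(OC)OC`, is a terminal alkyne with its triple bond at C4-C6. Its C4 end bears a dimethoxyboryl group, attached through boron, and its C6 end bears a hydrogen. The product side holds a single molecule, `COB(OC)[c:4]1[cH:6][n:8](C)[n:5][c:1]1C(C)=O`, a pyrazole. Two bonds are new there. C1-C4 forms between the acetyl-bearing carbon of the chain and the boron-bearing carbon of the alkyne. N8-C6 forms between the methyl-bearing nitrogen and the hydrogen-bearing carbon of the alkyne, and this closes the ring. No bond is lost outright. C1-N5 and C4-C6 are each triple on the reactant side and double on the product side. The formal charges at N5 and N8 are gone from the drawing of the product. For both reaction energies the reactant side's energy is taken off the product side's: a difference between the separate, relaxed molecules of the two sides; a single level serves throughout, B3LYP-D3(BJ)/def2-SVP in the gas phase, for geometries and harmonic frequencies too; throughout this class two molecules become one; 298.15 K, every species an ideal gas at 1 atm. In electronic energy the reaction energy is -111.6 kcal/mol, in free energy -90.8 kcal/mol: this step's correction comes to +20.8 kcal/mol. +16.4 kcal/mol is the entropy term by itself: two freely moving molecules have become one, which trades translation and rotation for vibration; zero-point energy and thermal enthalpy make up the other +4.4 kcal/mol of the correction. Class aside, over 22,021 computed steps in which two molecules become one, none larger than 28 non-hydrogen atoms, the corrections have their median at +18.1 kcal/mol; +16.1 kcal/mol to +19.7 kcal/mol holds four in five; a step of an unknown class can go by this: add 18.1 kcal/mol to its electronic reaction energy, give or take 2.0 kcal/mol. That count is mostly of cycloadditions, though, and a whole class of any kind can lie outside its margin, often at about 15 kcal/mol. The 384 steps counted for this class have their median correction at +20.0 kcal/mol, and four in five of the corrections lie between +18.5 kcal/mol and +21.5 kcal/mol; the step told here stands inside that range. The finer rule puts the reaction energy in free energy of a further step of the class at its electronic reaction energy plus 20.0 kcal/mol, margin 1.5 kcal/mol (how far that range reaches from its median); the margins told here describe the correction's spread, not the reaction energy's accuracy. On this step, by the count of molecules alone, -111.6 kcal/mol plus 18.1 kcal/mol gives -93.5 kcal/mol, 2.7 kcal/mol from the computed -90.8 kcal/mol: outside the count's margin of 2.0 kcal/mol. The class's rule, worked likewise: -111.6 kcal/mol plus 20.0 kcal/mol gives -91.6 kcal/mol, 0.8 kcal/mol from the computed -90.8 kcal/mol, inside the class's margin of 1.5 kcal/mol; of the two the class's rule lands nearer.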